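How far along its path does the saddle point of this step lie, how does that go with the reaction energy, and does this step go with its class?

At the reactant end of the path, before any bond has started to change, two intact molecules stand side by side. The reaction as drawn is `CO[B:9](OC)[CH2:7]/[CH:8]=[CH:1]\C.FC(F)[CH:4]=[O:3]>>CO[B:9](OC)[O:3][C@H:4](C(F)F)[C@H:1](C)[CH:8]=[CH2:7]`. The step drawn here, read from left to right, is an allylboration of an aldehyde.

The molecule with boron is `CO[B:9](OC)[CH2:7]/[CH:8]=[CH:1]\C`. Its atom B9 carries two methoxy groups and one carbon, the methylene carbon C7. C7 is bonded to C8, and C8 is joined by a double bond to C1, so C7, C8 and C1 make a chain of three carbons with the double bond at the end away from boron. C1 carries a hydrogen and a methyl group, C8 carries one hydrogen, and C7 carries two. The aldehyde is `FC(F)[CH:4]=[O:3]`. Its carbon C4 is double-bonded to O3 and carries one hydrogen and a difluoromethyl group, which puts two fluorine atoms on the carbon next to C4.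

Now the changes between these atoms. The new bond B9-O3 forms, joining the aldehyde oxygen to boron. The new bond C1-C4 forms, joining the carbon with the methyl group to the aldehyde carbon. C7-B9 breaks, and boron leaves the chain at its methylene end. So two bonds form and one breaks. Three other bonds change order: C8-C7 rises to a double bond, C1-C8 drops to a single bond, and O3-C4 drops to a single bond.

The product is `CO[B:9](OC)[O:3][C@H:4](C(F)F)[C@H:1](C)[CH:8]=[CH2:7]`. Boron carries three oxygen atoms in it, the two methoxy oxygens and O3. O3 is bonded to C4, which bears the difluoromethyl group, a hydrogen and C1. C1 bears the methyl group, a hydrogen and C8, and C8 and C7 make up a vinyl group with a methylene end. The methyl group on C1 and the difluoromethyl group on C4 thus stand on the two carbons of the new bond C1-C4, and both carbons are drawn as stereocentres. At the saddle point the reacting atoms C1, C4, O3, B9, C7 and C8 form a ring of six atoms, a chair.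

A bond's progress is the share made of its change in Wiberg bond order from end to end of the path; the energies, electronic, in the gas phase, at B3LYP-D3(BJ)/def2-SVP, count from the complex of the two partners. 8.0 kcal/mol up to the saddle point, -42.3 kcal/mol from end to end of the path. At the saddle point C1-C4 measures 2.43 Å (bond order 0.22), B9-O3 measures 1.69 Å (bond order 0.53) and C7-B9 measures 1.69 Å (bond order 0.76). At the saddle point the three forming and breaking bonds have come 30% of their way on the mean; its class, 67 steps computed alike, has a median of 38%, with eight of ten from 29% to 45%: this step lies at the lower edge of that span, within a point of its end. Cut in two at their median reaction energy, -36.4 kcal/mol, these steps part so: the more downhill half has its saddle points at a median of 34%, the other half at 43%: in this class the bonds have come less far at the saddle points of the more downhill steps; this step is of the more downhill half. Over 87 classes computed alike the classes' saddle points lie at a median of 27% in the most downhill third of the classes, by their median reaction energies (-107.9 kcal/mol to -31.5 kcal/mol), of 39% in the middle third and of 51% in the third at the uphill end (-9.5 kcal/mol to +39.7 kcal/mol); this step's class, at -36.4 kcal/mol, stands in the first third; for related steps textbooks know this direction, the more downhill the earlier the saddle point, as the Hammond postulate. Within 9 points of the median of this step's class: there lie eight of ten or more of its steps, and so much a next step of the class has to allow for; less far the more downhill that next step is.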